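The reaction as drawn is `CC(C)c1onc(-c2c(Cl)cccc2Cl)c1COc1ccc(-c2ccc3oc([C:6](=O)[O-:9])cc3c2)cc1.[CH3:4][Cl:1]>>CC(C)c1onc(-c2c(Cl)cccc2Cl)c1COc1ccc(-c2ccc3oc([C:6](=O)[O:9][CH3:4])cc3c2)cc1.[Cl-:1]`.

The forecaster pictured the carboxylate oxygen O9 attacking the methyl carbon C4 with chloride leaving from the opposite side. The forecaster thought that the methyl group would be nearly planar at the transition state. The step drawn here, read from left to right, is a displacement of halide from an alkyl halide by a carboxylate.

How good a nucleophile should the carboxylate be? The forecaster reasoned that it was a weak one since its charge was shared over two oxygens. The forecaster mistakenly judged that the benzofuran ring on C6 would spread that charge further, though resonance cannot carry the charge from the oxygens into the ring. The large framework behind it should stabilise the anion. On the forecaster's view both effects should lower the reactivity slightly. The distant isoxazole, dichlorophenyl and isopropyl groups were expected to play no part at the reacting end.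

How high should the barrier be? The forecaster assumed a reaction close to thermoneutral or mildly exothermic. The forecaster reasoned that a new carbon-oxygen bond and a stable chloride would be set against the charge sharing given up in the carboxylate. The barrier should then look like that of an identity chloride exchange, raised somewhat by pulling charge out of the carboxylate.

How long should the changing bonds be? The forecaster expected a fairly central transition state for so small a driving force. It might lean slightly late with so weak a nucleophile. C4-Cl1 should be clearly stretched from its length in chloromethane. O9-C4 should stay clearly longer than in the finished ester.

OrbMol v2 mimics ωB97M-V/def2-TZVPD; it is a neural network potential and no DFT calculation; only one starting conformer was followed. For all that comes next, unless the sentence names something else, read every energy as electronic energy from OrbMol v2 in the gas phase and every barrier as measured from the complex of the two partners.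

In the calculation the step has a barrier that comes to 19.0 kcal/mol. The blind forecast of 21.0 kcal/mol for the barrier lies 2.0 kcal/mol over the calculated value and counts as a hit.

How far have the bonds changed at the saddle point? Charges are GFN2-xTB charges and bond orders are Wiberg bond orders from GFN2-xTB, on the potential's geometries. The two bonds that form and break as drawn show an O9-C4 bond order of 0.41 at the transition state and a C4-Cl1 bond order of 0.46. Within the carboxylate group the calculation has a C6-O9 bond order of 1.34.

What remains is the lengths. On the chlorine side the optimised structures have C4-Cl1 at 1.81 Å at the reactant end of the path and C4-Cl1 at 2.30 Å at the transition state. The forecast of 2.22 Å for C4-Cl1 is 0.08 Å shorter than the calculated value and counts as a hit.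

On the oxygen side they have O9-C4 at 1.44 Å at the product end of the path and O9-C4 at 1.93 Å at the transition state. The forecast of 1.98 Å for O9-C4 is 0.05 Å longer than the calculated value and counts as a hit.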